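The forecaster's first thought on seeing the structures was of one chain with two reacting ends, and the drawing is where a sceptic has to start too: `c1coc(/[CH:7]=[CH:8]/[CH:4]=[CH:9]/CCC[CH:2]=[CH2:6])n1>>c1coc([C@@H:7]2[CH2:6][C@@H:2]3CCC[C@@H:9]3[CH:4]=[CH:8]2)n1`. What can be read off it without any calculation? C7 carries an oxazole ring. As drawn, C8-C7 and C9-C4 are the two double bonds of a conjugated stretch of chain. From C9 a tether of three methylene groups runs to C2, and C2-C6 is a terminal double bond. Two bonds form, C9-C2 and C7-C6. C4-C8 rises to a double bond, while C8-C7, C9-C4 and C2-C6 each drop to a single bond. The new C9-C2 bond closes a five-membered ring, and the new C7-C6 bond closes a six-membered ring fused to it. The step drawn here, read from left to right, is an intramolecular Diels-Alder reaction.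

What has to be known next is the height of the climb. The forecaster reasoned that the alkene is unactivated and that the oxazolyl group withdraws only weakly. It concluded that no strong polarization would lower the barrier. The tether and the conjugating oxazolyl group were thought to be the main help. The forecaster expected a barrier in the usual range for thermal reactions of unactivated partners.

Then there is the question of balance between the new bonds. The forecaster expected the two to be unequal. It reasoned that the tether would hold C9-C2 short as the five-membered ring closes, and that this bond should be the more advanced. C7-C6 should lag and stay long at the end that bears the oxazolyl group. The forecaster reasoned that both bonds would be well beyond single-bond length and that the diene would be clearly distorted. It concluded that the transition state would lie in the middle of the path.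

Before any energy can mean something, its terms have to be fixed: the level is ωB97M-V/def2-TZVP//B3LYP-D3(BJ)/def2-SVP in the gas phase, the energies are given in electronic energy and a barrier is counted from the reactant at its lowest located minimum, unless something else is named. Where do the two ends of the path stand against each other? The calculation arrives at a reaction energy that comes to -33.8 kcal/mol in electronic energy between the reactant and the product, each at its lowest located minimum at ωB97M-V/def2-TZVP//B3LYP-D3(BJ)/def2-SVP in the gas phase. Does the surrounding medium shift the climb? At B3LYP-D3(BJ)/def2-SVP, in electronic energy, a conductor-like polarizable continuum model of toluene in place of the gas phase moves the barrier, counted from the reactant at its lowest located minimum, by 0.4 kcal/mol: the two values count as about the same. At B3LYP-D3(BJ)/def2-SVP, in electronic energy, a conductor-like polarizable continuum model of acetonitrile in place of the gas phase moves the barrier, counted from the reactant at its lowest located minimum, by 0.7 kcal/mol: the two values count as about the same. And how much does the height depend on the method chosen? On the geometries optimised at B3LYP-D3(BJ)/def2-SVP, the saddle point's and those of the minima on both sides, the barrier in electronic energy above the reactant at its lowest located minimum in the gas phase comes to 22.8 kcal/mol at B3LYP-D3(BJ)/def2-SVP, 30.3 kcal/mol at B3LYP/6-31G(d), 20.3 kcal/mol at PBE0-D3(BJ)/def2-SVP, 28.8 kcal/mol at ωB97X-D/def2-TZVP and 27.1 kcal/mol at ωB97M-V/def2-TZVP. The blind forecast of 26.0 kcal/mol for the barrier in electronic energy above the reactant at its lowest located minimum at ωB97M-V/def2-TZVP//B3LYP-D3(BJ)/def2-SVP in the gas phase came out 1.1 kcal/mol too low, which counts as a hit.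

Now the geometry of the saddle point, one new bond at a time. The optimised structure has a C9-C2 distance of 2.22 Å at the transition state. The forecast of 2.15 Å for C9-C2 came out 0.07 Å too short, which counts as a hit. The partner bond comes with a C7-C6 distance of 2.22 Å. The forecast of 2.35 Å for C7-C6 came out 0.13 Å too long, which counts as a hit. Set side by side, C9-C2 at the transition state, 2.22 Å, and C7-C6, 2.22 Å, are about the same. What are those distances heading for? The path ends at a C9-C2 distance of 1.55 Å at the product end of the path and a C7-C6 distance of 1.54 Å.

Distances alone leave open how far the electrons have gone, and a measure has to be named for that: charges are IAO charges and bond orders are Wiberg bond orders in the IAO basis, at B3LYP-D3(BJ)/def2-SVP. What happens at the two ends of the alkene's partners? C6 carries -0.29 e on C6 at the reactant end of the path, and then -0.26 e on C6 at the transition state. C7 carries -0.17 e on C7 at the reactant end of the path, and then -0.14 e on C7 at the transition state.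

What of the bonds themselves at the saddle point? The new pair stands at C9-C2 with a bond order of 0.37 and C7-C6 with a bond order of 0.37. The chain between them shows C4-C8 with a bond order of 1.45, C9-C4 with a bond order of 1.43 and C8-C7 with a bond order of 1.38. The alkene bond stands at C2-C6 with a bond order of 1.49.

Is there any stop on the way from one end to the other? The path has a single stage. Do the new bonds move as a pair? Along the path C9-C2 and C7-C6 change together. One question remains, the place of the saddle point along the path. On average the two forming bonds stand at 38% of their change in bond order at the transition state. The blind forecast that the transition state would be central does not hold: the saddle point is early.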